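`[CH3:3][OH:8].Fc1ccccc1[N:1]=[CH2:5]>>[CH2:3]=[O:8].Fc1ccccc1[NH:1][CH3:5]`

`[CH3:3][OH:8].CC(C)C[N:1]=[CH2:5]>>[CH2:3]=[O:8].CC(C)C[NH:1][CH3:5]`

The pair shown is made of two reactions of a single class: each time, from left to right as drawn, an uncatalysed transfer of two hydrogens from an alcohol to an imine.

The single change between the two structures is the group on N1: a 2-fluorophenyl ring in the 2-fluorophenyl member, an isobutyl chain in the isobutyl member. For both members, the left-hand side holds methanol, with H3 on C3 and H8 on O8, and an imine whose N1 is double-bonded to the methylene carbon C5. The right-hand side holds formaldehyde, C3 double-bonded to O8, and a secondary amine, with the former H8 now on N1 and the former H3 on C5, which has become a methyl carbon. New on the right are H3-C5 and H8-N1; gone are H3-C3 and O8-H8. C3-O8 rises to a double bond, and C5-N1 drops to a single bond. On each side of each reaction, the changed group stands directly on N1, an atom whose bonds change: by a ring carbon in the 2-fluorophenyl member, by a methylene carbon in the isobutyl member. The fluorine sits on the neighbouring ring carbon, further off from N1, and the isobutyl branch point sits one carbon out from N1.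

Reaction energies are ranked with their signs, the more negative being the lower, and not ranked at 1.0 kcal/mol or less apart; one definition serves both members: right-hand side less left-hand side, taken between the separate, relaxed molecules of the two sides; structures are not part of the comparison: reactants and products are those of B3LYP-D3(BJ)/def2-SVP, and so are the harmonic frequencies; neither the level nor the medium changes: each number is a reaction energy at B3LYP-D3(BJ)/def2-SVP in the gas phase; a molecule's zero-point-corrected energy takes in, beside the electronic energy, the energy that its harmonic vibrations keep at absolute zero.

The reaction energies in electronic energy are -10.9 kcal/mol (the 2-fluorophenyl member) and -4.4 kcal/mol (the isobutyl member): the 2-fluorophenyl member is lower in reaction energy by 6.5 kcal/mol.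

The 2-fluorophenyl member's reaction energy in the zero-point-corrected energy amounts to -11.4 kcal/mol, the isobutyl member's to -4.7 kcal/mol: the 2-fluorophenyl member is lower in reaction energy by 6.7 kcal/mol.

The difference, the isobutyl member's reaction energy less the 2-fluorophenyl member's, is what a formal exchange would cost or give: the isobutyl member's reaction forwards together with the 2-fluorophenyl member's backwards.

The step from electronic energy to the zero-point-corrected energy changes the reaction energy of the 2-fluorophenyl member by -0.5 kcal/mol and that of the isobutyl member by -0.3 kcal/mol; with its sign, the difference is +6.5 kcal/mol before and +6.7 kcal/mol after the change, 0.2 kcal/mol apart.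

The count for this class covers 136 pairs built from 126 reactions: a reaction energy shifts by 0.3 kcal/mol in the median, a difference by 0.2 kcal/mol (sizes only); eight in ten differences change by 0.3 kcal/mol at most; for the 93 pairs that can be ranked in electronic energy, the ranking in the zero-point-corrected energy is the same in 92, reversed in none and too close to call in 1; this pair is one of the pairs counted for the class.

If a pair is a new one of this class, the difference in electronic energy serves as the estimate in the zero-point-corrected energy, to within 0.3 kcal/mol eight times out of ten; the lower member stays the lower in 92 of 93 pairs that can be ranked; one reaction energy alone shifts by 0.3 kcal/mol in the median, more than the 0.2 kcal/mol of a difference but short of double; the 0.3 kcal/mol reflects how the differences scatter, not how accurate the harmonic treatment is.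

In this pair the difference changes by 0.2 kcal/mol, within the rule's 0.3 kcal/mol; in electronic energy as in the zero-point-corrected energy, the lower reaction energy belongs to the 2-fluorophenyl member.

How often such an estimate holds was counted on some computed cases of the class; for further cases it may hold less often.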